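`COC(=O)[N-:1][N+:6](C)=[CH2:5].C/[CH:3]=[CH:2]/C>>COC(=O)[N:1]1[N:6](C)[CH2:5][C@@H:3](C)[C@@H:2]1C`

`COC(=O)[N-:1][N+:6](C)=[CH2:5].C/[CH:2]=[CH:3]/[N+](=O)[O-]>>COC(=O)[N:1]1[N:6](C)[CH2:5][C@@H:3]([N+](=O)[O-])[C@@H:2]1C`

The two reactions shown share their class: either one, taken from left to right as drawn, is a 1,3-dipolar cycloaddition of an azomethine imine to an alkene.

In both the methyl member and the nitro member, the left-hand side holds the same azomethine imine: N1 carries the ester group and a formal negative charge, N6 carries a methyl group and a formal positive charge, and N6 is double-bonded to the methylene carbon C5. Its partner in each case is an alkene with its double bond between C2 and C3, and C2 bears a methyl group. The right-hand side of each member is one molecule, a saturated ring of five atoms in the sequence N1, N6, C5, C3, C2, with the formal charges on N1 and N6 gone. Two bonds form in both members: C5-C3 and N1-C2. C5-N6 drops to a single bond and C3-C2 drops to a single bond. The one group that is changed stands on C3. In the methyl member C3 bears a methyl group, and in the nitro member it bears a nitro group. On each side that group is attached directly to C3, an atom whose bonds change; on the right-hand side C3 is the ring carbon bonded to both C5 and C2.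

In the solvent model no structure is relaxed again: reactants and products stand as optimised in the gas phase; right-hand side less left-hand side, taken between the separate, relaxed molecules of the two sides: that is either member's reaction energy; lower means more negative or less positive, and a lower member is named only where the two differ by more than 1.0 kcal/mol; the level B3LYP-D3(BJ)/def2-SVP and electronic energy are common to the four reaction energies.

The methyl member's reaction energy in the gas phase amounts to -50.0 kcal/mol, the nitro member's to -50.0 kcal/mol; the two are the same to the tenth: too close to call.

In a conductor-like polarizable continuum model of acetonitrile the methyl member shows a reaction energy of -46.7 kcal/mol, the nitro member one of -44.6 kcal/mol; the methyl member's reaction energy is the lower of the two, by 2.1 kcal/mol.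

The nitro member's reaction energy less the methyl member's equals the energy of an exchange on paper, in which the nitro member's reaction runs forwards and the methyl member's backwards.

The shifts from the gas phase to the conductor-like model of acetonitrile are +3.3 kcal/mol (the methyl member) and +5.4 kcal/mol (the nitro member); with its sign, the difference is 0.0 kcal/mol before and +2.1 kcal/mol after the change, 2.1 kcal/mol apart.

From 146 reactions of this class 113 pairs were formed and counted: a reaction energy shifts by 4.2 kcal/mol in the median, a difference by 1.0 kcal/mol (sizes only); eight in ten differences change by 1.7 kcal/mol at most; 82 pairs can be ranked in the gas phase, and in the conductor-like model of acetonitrile the ranking is unchanged in 71, reversed in 1 and lost, as too close, in 10; the pairs counted for the class include this pair.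

In the case of one more pair from this class, the difference in the gas phase is kept as the estimate in the conductor-like model of acetonitrile, with 1.7 kcal/mol either way covering eight cases out of ten; the lower member stays the lower in 71 of 82 pairs that can be ranked; one reaction energy alone shifts by 4.2 kcal/mol in the median, at least double the 1.0 kcal/mol of a difference; what is measured is the change of medium, not the error of the continuum model.

For this pair the rule is off by 2.1 kcal/mol, a miss outside the 1.7 kcal/mol that covers eight pairs in ten; the call is too close in the gas phase; in the conductor-like model of acetonitrile the lower reaction energy belongs to the methyl member.

How often such an estimate holds was counted on some computed cases of the class; for further cases it may hold less often.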